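Start with what sits on the reacting atoms. One partner is `[CH:7]#[N+:5][CH2-:9]`, a nitrile ylide of three heavy atoms in a row with only hydrogens on them. C7 carries one hydrogen and is tied to N5 by a triple bond as drawn. N5 carries no hydrogen and bears the formal plus charge. C9 is a methylene end with the formal minus charge. The other partner is `NC(=O)[CH:6]=[CH2:2]`, acrylamide. C2 is the bare methylene end of its alkene, and its neighbour C6 carries one hydrogen and the primary amide group.

Written out with both sides, the reaction is `[CH:7]#[N+:5][CH2-:9].NC(=O)[CH:6]=[CH2:2]>>NC(=O)[C@H:6]1[CH2:9][N:5]=[CH:7][CH2:2]1`. The labels give the pairing: the two ends of the ylide each pick up one alkene carbon, C7 bonding to C2 and C9 bonding to C6. So the carbon with the amide on it ends up joined to the methylene end of the ylide, and the bare methylene of the alkene ends up joined to the carbon with one hydrogen.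

Now walk around the product, `NC(=O)[C@H:6]1[CH2:9][N:5]=[CH:7][CH2:2]1`: C6, C9, N5, C7, C2, and back to C6. That is a five-membered ring with one nitrogen in it. The ring keeps one carbon-nitrogen double bond, on the C7 side of N5, and N5 is neutral in the product. C9 and C2 are both ring methylene groups, and C6 now carries four different groups: its hydrogen, the amide, C9 and C2. The amide group itself is untouched, and nothing leaves: every heavy atom of both partners is still there. The reaction as drawn is one step with two new carbon-carbon bonds, and at its saddle point the amide carbonyl group is s-cis to the reacting C2-C6 double bond.

No structure was relaxed in a solvent: each number there rests on single points at the gas-phase geometries and is set against the gas phase; energies are electronic, at B3LYP-D3(BJ)/def2-SVP, the barrier counted from the complex of the two partners; 0.5 kcal/mol or less counts as about the same. The calculation gives this step a barrier of 4.3 kcal/mol in the gas phase. For acetonitrile, the conductor-like model raises the barrier by 0.6 kcal/mol; SMD raises it by 0.9 kcal/mol. For toluene, the conductor-like model raises the barrier by 0.4 kcal/mol; SMD raises it by 0.3 kcal/mol: both count as about the same as in the gas phase. In the conductor-like model the barrier comes out about the same in acetonitrile and in toluene: 0.2 kcal/mol apart. Charges are IAO charges. The labelled atoms are C7, N5 and C9 of the ylide and C6 and C2 of the alkene: C7-C2 and C9-C6 form, and C2-C6 drops to a single bond. Signs aside, the labelled atoms bear 0.13 e less charge at the transition state than at the reactant end of the path. Of every 100 steps computed alike whose labelled atoms bear over 0.10 e less charge, signs aside, at the transition state, acetonitrile in the conductor-like model lowers the barrier in 31, leaves it about the same in 36 and raises it in 33: this step is one of the 33 with the higher barrier; in SMD acetonitrile raises this step's barrier.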